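How does this ketene join the aldehyde, and how high is the climb?

Start with the drawing: `Cl[C:2]([CH:3]=[C:10]=[O:1])=[O:4].CCOC[CH:7]=[O:9]>>CCOC[C@@H:7]1[O:4][C:2](Cl)=[CH:3][C:10](=[O:1])[O:9]1`. On the left, C2 carries the chlorine and a double bond to O4. C3 bears one hydrogen and is double-bonded to C10, which in turn is double-bonded to O1. On the aldehyde, C7 carries one hydrogen and the ethoxymethyl chain, with a double bond to O9. Two bonds form, O4-C7 and C10-O9, and the ring that closes holds six atoms. C2-C3 rises to a double bond, while O4-C2, C3-C10 and C7-O9 each drop to a single bond. The step drawn here, read from left to right, is a [4+2] cycloaddition of an alpha-oxoketene with a carbonyl compound to a 1,3-dioxin-4-one.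

Working from the structures alone, the forecaster reasoned that C10 should be strongly electrophilic and that O9 should be the nucleophilic site of the aldehyde. It concluded that C10-O9 would change earlier and that O4-C7 would lag. It argued that a charge-separated arrangement would be stabilised at both ends, so the path should run in two stages. It judged that the transition state would be central. It reasoned that the activated ketene and the weak aldehyde oxygen should fix the barrier, and it guessed a value from those two.

Now to the path. Energies are given in electronic energy at B3LYP-D3(BJ)/def2-SVP in the gas phase, unless something else is named, and a barrier is counted from the complex of the two partners. The bond orders are of Wiberg's kind, in the IAO basis. Take the two forming bonds, O4-C7 and C10-O9: at 24% of the stretch of the path in which the bonds change the electronic energy at B3LYP-D3(BJ)/def2-SVP in the gas phase is 6.5 kcal/mol above the complex of the two partners, with O4-C7 at 2.46 Å (bond order 0.04), C10-O9 at 2.14 Å (0.18).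

Where does the transition state lie? The transition state lies at 52% of the stretch of the path in which the bonds change. Look at O4-C7 and C10-O9 once more at that point: at 52% of the stretch of the path in which the bonds change the electronic energy at B3LYP-D3(BJ)/def2-SVP in the gas phase is 8.2 kcal/mol above the complex of the two partners, with O4-C7 at 2.19 Å (bond order 0.17), C10-O9 at 1.82 Å (0.41). At 52% of that stretch the path is not yet at its end: the energy there lies 21.7 kcal/mol above the minimum at the product end of the path. The calculation gives a -13.5 kcal/mol reaction energy in electronic energy between the minima at the two ends of the path at B3LYP-D3(BJ)/def2-SVP in the gas phase.

How high is the climb? It comes out as a barrier in electronic energy above the complex of the two partners at ωB97M-V/def2-TZVP//B3LYP-D3(BJ)/def2-SVP in the gas phase that comes to 11.1 kcal/mol. The path's own figure is a barrier in electronic energy above the complex of the two partners at B3LYP-D3(BJ)/def2-SVP in the gas phase that comes to 8.2 kcal/mol. The blind forecast of 12.0 kcal/mol for the barrier in electronic energy above the complex of the two partners at B3LYP-D3(BJ)/def2-SVP in the gas phase lies 3.8 kcal/mol over the calculated value.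

Do C10-O9 and O4-C7 change together or one after the other? C10-O9 reaches half of its change at 59% of the stretch of the path in which the bonds change, and O4-C7 reaches half of its change at 74% of that stretch. The blind forecast that C10-O9 would change before O4-C7 along the path has the numbers leaning in its favour: they put C10-O9 ahead, though not by enough on every measure for a firm call.

As for the shape of the path, the forecast that the path would run in two stages does not hold: the path runs in one stage. On the place of the transition state, the blind forecast that the transition state would be central does not hold: the two forming bonds have made 30% of their change in bond order at the transition state, on average: by that measure (under 40% early, over 60% late) it is early; where it lies on the way, in per cent of the stretch, is another measure.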